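`CN(C)c1cc[c:9]([C:3](=O)[N:8]=[N+:5]=[N-:1])cc1`

On the left side of the drawn step, the ring carbon C9 bears a carbonyl carbon, C3, and C3 bears the azide chain through its nitrogen N8: `CN(C)c1cc[c:9]([C:3](=O)[N:8]=[N+:5]=[N-:1])cc1>>CN(C)c1cc[c:9]([N:8]=[C:3]=O)cc1.[N:5]#[N:1]`.

As drawn, from left to right, this step is a Curtius rearrangement.

The single reactant is an acyl azide, a benzene ring with a dimethylamino group para to C9. Beside C3, C9 has two ring carbons as neighbours. C3 holds a doubly bonded oxygen and a single bond to N8. The azide chain runs through N8, N5 and N1, with a double bond between each neighbouring pair, a formal positive charge on N5 and a formal negative charge on N1. The product side holds two molecules: an aryl isocyanate and dinitrogen, the latter made of N5 and N1 and drawn with no formal charges. One bond is new: C9-N8 forms and joins the ring directly to nitrogen. Two bonds are gone: C9-C3 breaks, and N8-N5 breaks. C3-N8 rises to a double bond, which gives C3 two double bonds, one to N8 and one to its oxygen. N5-N1, drawn double in the azide, is a triple bond in the dinitrogen.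

Reaction energies are differences between the separate, relaxed molecules of the two sides; one set of geometries, optimised at B3LYP-D3(BJ)/def2-SVP, serves both levels; electronic energies in the gas phase are used throughout.

This step's reaction energy is -40.6 kcal/mol at B3LYP-D3(BJ)/def2-SVP and -49.7 kcal/mol at ωB97M-V/def2-TZVP: a shift of -9.1 kcal/mol.

In this class, with 224 steps counted, the median shift is -9.1 kcal/mol and eight of ten fall between -9.6 kcal/mol and -8.6 kcal/mol; this step is among those counted and lies inside that span.

With a further step of this class in hand, the reaction energy at ωB97M-V/def2-TZVP is estimated as the one at B3LYP-D3(BJ)/def2-SVP less 9.1 kcal/mol, usually to within 0.5 kcal/mol (how far that span reaches from its median); that margin is on the change of level alone.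

On this step -40.6 kcal/mol less 9.1 kcal/mol gives -49.7 kcal/mol, which is the value computed at ωB97M-V/def2-TZVP to the tenth.

How often such an estimate holds was counted on some computed cases of the class; for further cases it may hold less often.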